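What actually sits on the two molecules? In `[CH2:1]=[S+:6][O-:9]` the central sulfur S6 carries a methylene end, C1, and an oxygen end, O9. In `C[C:5](C)=[CH:8]C(F)(F)F` the double bond joins C5, which bears two methyl groups, to C8, which bears one hydrogen and the trifluoromethyl group. What has to be settled before any energy is the fork itself. C1 must bond to one alkene carbon and O9 to the other, and a ring of five atoms closes either way. If C1 goes to C5, then C1-C5 and O9-C8 form and `C[C:5]1(C)[CH2:1][S:6][O:9][C@@H:8]1C(F)(F)F` results, with the trifluoromethyl-bearing carbon at oxygen. If C1 goes to C8, then C1-C8 and O9-C5 form and `CC1(C)OSC[C@@H]1C(F)(F)F` results, with that carbon at carbon. Each of these two ways has an endo path and an exo path, four paths from one pair of molecules.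

What could be foreseen from the structures alone? The forecaster reasoned that the trifluoromethyl group would make C8 the electron-poor end of the alkene, which is probably a mistake, as that end is more likely C5. The forecaster held that C5 should be able to bear positive charge and, probably mistakenly, that C1 should be the nucleophilic end of the dipole, a role that more likely falls to O9. On the forecaster's premises, the matched pairing should therefore be C1 with C8 and O9 with C5. The small oxygen should also reach the dimethyl carbon C5 more easily than a methylene would. The forecaster expected that both paths with the trifluoromethyl-bearing carbon at carbon would lie below both paths with it at oxygen. Within each regiochemistry the forecaster expected that exo would lie below endo, because the trifluoromethyl group should meet repulsion from the sulfur lone pair and the oxygen in the endo arrangement.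

What follows is electronic energy at ωB97M-V/def2-TZVP on geometries from B3LYP-D3(BJ)/def2-SVP in the gas phase wherever nothing else is named, with each barrier counted from the separated molecules. The blind forecast that the barriers would rise in the order the exo trifluoromethyl-bearing carbon at carbon path, the endo trifluoromethyl-bearing carbon at carbon path, the exo trifluoromethyl-bearing carbon at oxygen path and the endo trifluoromethyl-bearing carbon at oxygen path holds as far as the calculation tells them apart: in rising order of the barrier in electronic energy above the separated molecules at ωB97M-V/def2-TZVP//B3LYP-D3(BJ)/def2-SVP in the gas phase: the endo trifluoromethyl-bearing carbon at carbon path, 17.0 kcal/mol, and the exo trifluoromethyl-bearing carbon at carbon path, 17.3 kcal/mol, about the same; the exo trifluoromethyl-bearing carbon at oxygen path, 23.9 kcal/mol, and the endo trifluoromethyl-bearing carbon at oxygen path, 24.6 kcal/mol, about the same.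

Can the two paths with that carbon at carbon be told apart? In the calculation, the barrier in electronic energy above the separated molecules at ωB97M-V/def2-TZVP//B3LYP-D3(BJ)/def2-SVP in the gas phase of the exo trifluoromethyl-bearing carbon at carbon path and that of the endo trifluoromethyl-bearing carbon at carbon path lie 0.3 kcal/mol apart, which counts as about the same. The endo trifluoromethyl-bearing carbon at carbon path and the exo trifluoromethyl-bearing carbon at carbon path lie too close to name a winner. How wide is the gap between the two regiochemistries? Computed pair by pair, the barrier in electronic energy above the separated molecules at ωB97M-V/def2-TZVP//B3LYP-D3(BJ)/def2-SVP in the gas phase of the endo trifluoromethyl-bearing carbon at carbon path lies 6.9 kcal/mol below that of the exo trifluoromethyl-bearing carbon at oxygen path. Across the second pair, the barrier in electronic energy above the separated molecules at ωB97M-V/def2-TZVP//B3LYP-D3(BJ)/def2-SVP in the gas phase of the endo trifluoromethyl-bearing carbon at carbon path lies 7.6 kcal/mol below that of the endo trifluoromethyl-bearing carbon at oxygen path.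

So far these are heights alone. What do the saddle points look like in their bonds? The charges are IAO charges and the bond orders are of Wiberg's kind, in the IAO basis, at B3LYP-D3(BJ)/def2-SVP. The transition state is early in all four paths. How far have the new bonds come? Take the paths that form C1-C5 and O9-C8. Here C1-C5 has made 41% of its change in bond order at the transition state of the exo trifluoromethyl-bearing carbon at oxygen path, and O9-C8 has made 32% of its change in bond order. Its partner gives the same two bonds: C1-C5 has made 39% of its change in bond order at the transition state of the endo trifluoromethyl-bearing carbon at oxygen path, and O9-C8 has made 31% of its change in bond order. Now the paths that form C1-C8 and O9-C5. Here C1-C8 has made 37% of its change in bond order at the transition state of the endo trifluoromethyl-bearing carbon at carbon path, and O9-C5 has made 27% of its change in bond order. In the remaining path, C1-C8 has made 37% of its change in bond order at the transition state of the exo trifluoromethyl-bearing carbon at carbon path, and O9-C5 has made 28% of its change in bond order.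

Where does the charge sit on the two former alkene carbons? Take one path from each regiochemistry. The calculation has 0.03 e on C5 at the transition state of the exo trifluoromethyl-bearing carbon at oxygen path and -0.13 e on C8. The same two atoms show 0.13 e on C5 at the transition state of the endo trifluoromethyl-bearing carbon at carbon path and -0.24 e on C8. The oxygen end comes next, across all four paths. In rising order of the charge on O9 at the transition state: the exo trifluoromethyl-bearing carbon at carbon path, -0.74 e, and the endo trifluoromethyl-bearing carbon at carbon path, -0.73 e, about the same; the exo trifluoromethyl-bearing carbon at oxygen path, -0.69 e, and the endo trifluoromethyl-bearing carbon at oxygen path, -0.68 e, about the same.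

Does the charge on O9 at the transition state go along with the barrier here?

Among the four paths, in every pair that differs in both, the lower barrier in electronic energy above the separated molecules at ωB97M-V/def2-TZVP//B3LYP-D3(BJ)/def2-SVP in the gas phase goes with the more negative charge on O9 at the transition state.

What of the products? The calculation arranges the four in rising order of the reaction energy in electronic energy between the separate, relaxed molecules of the two sides at ωB97M-V/def2-TZVP//B3LYP-D3(BJ)/def2-SVP in the gas phase: the endo trifluoromethyl-bearing carbon at carbon path, -38.6 kcal/mol, and the exo trifluoromethyl-bearing carbon at carbon path, -38.6 kcal/mol, about the same; the endo trifluoromethyl-bearing carbon at oxygen path, -33.4 kcal/mol, and the exo trifluoromethyl-bearing carbon at oxygen path, -33.4 kcal/mol, about the same.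

Does the reaction energy go along with the barrier here?

Among the four paths, in every pair that differs in both, the lower barrier in electronic energy above the separated molecules at ωB97M-V/def2-TZVP//B3LYP-D3(BJ)/def2-SVP in the gas phase goes with the lower reaction energy between the separate, relaxed molecules of the two sides.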